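`O=C([NH:7]Cc1ccccc1)[C@@H:4](c1ccc2cc(sc2c1)C(Nc1ccccc1N)=O)[N:8]1[CH2:1][CH2:5][N:3]([CH2:6][CH2:2]1)C(OC(C)(C)C)=[O:9]`

On the ring nitrogen N3 sits a carbamate, whose carbonyl oxygen is O9 and whose other end is a tertiary butyl group. Across the ring, N8 carries C4, a single carbon with three partners of its own: a hydrogen, a benzyl amide whose nitrogen holds H7, and a fused benzene and sulfur-containing bicycle that bears a further amide ending in an aminophenyl ring. Here is the whole molecule: `O=C([NH:7]Cc1ccccc1)[C@@H:4](c1ccc2cc(sc2c1)C(Nc1ccccc1N)=O)[N:8]1[CH2:1][CH2:5][N:3]([CH2:6][CH2:2]1)C(OC(C)(C)C)=[O:9]`

You asked what moves in it. The answer is the ring C5-C1-N8-C2-C6-N3, with N3 bonded back to C5, and it carries both of those groups along as it folds.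

What happens here is a piperazine ring passing out of its chair.

The drawing leaves several questions open. Which way does C4 point at the start? What form does the ring reach? How deep is the pucker at each point? What happens to the bonds around N3? Does H7 ever reach O9? And what does the whole motion cost?

Behind the energies and coordinates stands a neural network potential, OrbMol v2.

The chair is the one in which C4 on N8 is equatorial. From the chair the ring goes over to a boat-like form. The ring's puckering amplitude reads 0.63 Å in the transition state, against 0.57 Å in the chair and 0.81 Å in the boat-like form. The sum of the three bond angles at N3 moves from about 355° through 360° at the saddle to about 340°. The contact H7···O9 reads 4.8 Å at the saddle, against 6.0 Å in the chair and 2.1 Å in the boat-like form.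

The potential was trained to match ωB97M-V in def2-TZVPD.

That leaves your last question, the cost of the fold.

Counting starts at the starting minimum, with gas-phase electronic energy, if nothing else is said.

The path from the chair to the saddle point takes a barrier of 7.4 kcal/mol in electronic energy, and the same step carries 7.6 kcal/mol as the free energy of activation at 298 K (low modes treated after Grimme).

The path began from a single initial conformer.

The end minus the start is -0.7 kcal/mol in electronic energy, too little to call one the lower. In free energy at 298 K the end lies at 0.8 kcal/mol against the start.

The step stops short of the opposite chair, which was left out.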